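`CO[C:6]1=[N:7][C@H:8](C(=O)N(C)C)[CH2:3]1>>CO[C:6](/[N:7]=[CH:8]\C(=O)N(C)C)=[CH2:3]`

`CO[C:6]1=[N:7][C@@H:8](c2ccncc2)[CH2:3]1>>CO[C:6](/[N:7]=[CH:8]\c1ccncc1)=[CH2:3]`

The two reactions shown share their class: either one, taken from left to right as drawn, is a four-electron ring opening of a 1-azetine.

The two structures differ at one position: C8 carries a dimethylcarbamoyl group in the dimethylcarbamoyl member and a 4-pyridyl group in the 4-pyridyl member. The dimethylcarbamoyl group is bound to C8 through its carbonyl carbon, the 4-pyridyl group through the ring carbon opposite its ring nitrogen. The left-hand side of each reaction is a four-membered ring of three carbons and one nitrogen. Its atoms, in sequence, are C3, a methylene carbon; C6, which bears a methoxy group; N7; and C8, which bears a hydrogen and the varied group. The right-hand side of each reaction is an open chain with the atoms linked as C3, C6, N7, C8. The C3-C8 bond breaks, which opens the ring. C3-C6 rises to a double bond, N7-C8 rises to a double bond, and C6-N7 drops to a single bond. On both sides the varied group stands directly on C8, an atom whose bonds change: a ring atom on the left, the end of the chain on the right.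

Either member's reaction energy is a difference between the reactant and the product, each at its lowest located minimum: right-hand side less left-hand side; reactants and products keep their gas-phase structures, and the solvent model is applied to these in a single-point calculation; only the medium changes; the reaction energies stay electronic and at B3LYP-D3(BJ)/def2-SVP; reaction energies are ranked with their signs, the more negative being the lower, and not ranked at 1.0 kcal/mol or less apart. In the gas phase the reaction energy of the dimethylcarbamoyl member is 4.8 kcal/mol and that of the 4-pyridyl member 3.6 kcal/mol: the 4-pyridyl member is lower in reaction energy by 1.2 kcal/mol. In a conductor-like polarizable continuum model of toluene the dimethylcarbamoyl member shows a reaction energy of 4.4 kcal/mol, the 4-pyridyl member one of 3.9 kcal/mol, 0.5 kcal/mol from each other: no lower member is named. Subtracting the dimethylcarbamoyl member's reaction energy from the 4-pyridyl member's gives the energy of a formal exchange: the 4-pyridyl member's reaction forwards, the dimethylcarbamoyl member's backwards. As the medium changes, the dimethylcarbamoyl member's reaction energy shifts by -0.4 kcal/mol, the 4-pyridyl member's by +0.3 kcal/mol: the difference goes from -1.2 kcal/mol to -0.5 kcal/mol, a change of 0.7 kcal/mol. The count for this class covers 313 pairs built from 264 reactions: a reaction energy shifts by 0.5 kcal/mol in the median, a difference by 0.2 kcal/mol (sizes only); eight in ten differences change by 0.5 kcal/mol at most; ranking is possible in the gas phase for 232 pairs: in the conductor-like model of toluene the ranking comes out the same in 225, opposite in none, too close to call in 7; that count includes this pair. Given a further pair from this class, carry the difference in the gas phase over unchanged; eight times out of ten the difference in the conductor-like model of toluene lies within 0.5 kcal/mol of that; the ranking is kept in 225 of 232 ranked pairs; for a single reaction energy the median shift is 0.5 kcal/mol, two times the difference's 0.2 kcal/mol or more; whether the continuum model is right in itself, these counts do not say. The rule, applied to this pair, misses by 0.7 kcal/mol, outside the 0.5 kcal/mol allowed; and a ranking is possible in the gas phase (the 4-pyridyl member lower) but not in the conductor-like model of toluene.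

How often such an estimate holds was counted on some computed cases of the class; for further cases it may hold less often.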